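Given `C=[C:8](C)[C:1](=O)/[C:4](N)=[N:2]/C>>C=[C:8](C)[C:4]1(N)[N:2](C)[C:1]1=O`, with C4-C8 and C1-N2 to form and C1-C8 to break, what barrier does this step have in two calculations on one set of geometries, and what does its place among its like say for a next step?

Sorted by what happens to the bonds, this step stands with steps that start from one molecule, from a public data set, recomputed alike, in which likewise a carbon-carbon bond forms, a carbon-nitrogen bond forms, a carbon-carbon bond breaks and a carbon-nitrogen double bond becomes a single bond. Of a structure only the changing bonds, and which of them have an atom in common, decide on membership; 10 non-hydrogen atoms is the largest member's size.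

The reactant is an open-chain ketone, and reactant and product are isomers. Its carbonyl carbon C1 bears the oxygen and stands between C8 and C4. C8 is the inner carbon of an alkene and carries a methyl group beside its methylene end. C4 is an amidine carbon: it carries an amino group and a double bond to N2, and N2 carries a methyl group. In the step, C4-N2 drops to a single bond. The product has a new three-membered ring made of C1, C4 and N2. C4 is now a saturated ring carbon that bears the amino group and the alkenyl group attached through C8. N2 is the amide nitrogen of the ring, bonded to C1, to C4 and to its methyl group. C1 is the carbonyl carbon of the ring, with C4 and N2 as its neighbours.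

Gas phase, electronic energies, barriers from the minimum at the reactant end of the path; the geometries come from B3LYP-D3(BJ)/def2-SVP. At B3LYP/def2-SVP this step's barrier is 98.6 kcal/mol, at B3LYP-D3(BJ)/def2-SVP 97.3 kcal/mol: a move by -1.3 kcal/mol. That move has a median of -0.6 kcal/mol in its class (101 steps computed alike) and runs from -1.7 kcal/mol to 0.0 kcal/mol in eight of ten: this step lies inside that span. Here the allowance outweighs the class's median move, -0.6 kcal/mol; for a next step computed alike expect the barrier at B3LYP-D3(BJ)/def2-SVP within 1.1 kcal/mol of its barrier at B3LYP/def2-SVP plus the class's median: it held in eight of ten or more of these steps. This step's own barriers, 98.6 kcal/mol at B3LYP/def2-SVP and 97.3 kcal/mol at B3LYP-D3(BJ)/def2-SVP, differ by 1.3 kcal/mol; with the median added the sum reads 98.0 kcal/mol and misses by 0.7 kcal/mol: within the allowance. This step is itself among the 101 steps counted.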